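Read the groups straight off the structures in this reaction: `C[C@H:3]1[CH2:4][C@@:7]1(N)[CH:1]=O>>C[C@H:3]([CH:1]=O)[C:7](N)=[CH2:4]`. What is called its class here: steps of two public data sets, computed anew, whose bonds form, break and change in order between the same elements and in the same pattern as this one's.

What do you see on the left? The reactant, `C[C@H:3]1[CH2:4][C@@:7]1(N)[CH:1]=O`, is a cyclopropane whose three ring carbons are C3, C4 and C7. C7 is the busy corner: it carries an amino group and a formyl group, and the carbon of that formyl group is C1, which bears one hydrogen and a double bond to oxygen. Next door, C3 carries a methyl group and one hydrogen. C4 is the ring's methylene, with two hydrogens and no other group. Both C3 and C7 are drawn with a defined configuration.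

Now, where does the formyl group stand on the right? You find it on C3, so C3-C1 forms and C7-C1 breaks. The formyl group has changed its carbon, from C7 to the neighbouring C3. And what becomes of the ring? C3-C4 breaks, and the cyclopropane is opened. C7-C4 rises to a double bond. C3 and C7 stay bonded to each other, and the amino group stays on C7, the methyl group on C3.

What you have at the end is `[CH2:4]=[C:7](N)[C@H:3](C)[CH:1]=O`, an open chain with a new terminal methylene end at C4 and an aldehyde carbon on C3.

Where do the reacting atoms stand on the way? At the saddle point C1, C3, C4 and C7 form a ring of four atoms.

Both barriers are electronic energies in the gas phase, counted from the minimum at the reactant end of the path, on geometries from B3LYP-D3(BJ)/def2-SVP. This step's barrier is 63.6 kcal/mol at B3LYP/def2-SVP and 63.4 kcal/mol at B3LYP-D3(BJ)/def2-SVP: it moves by -0.2 kcal/mol. The class's own record, 413 steps computed alike: a median move of -0.5 kcal/mol, eight of ten from -1.3 kcal/mol to +0.1 kcal/mol: this step lies inside that span. The class's median move, -0.5 kcal/mol, is small: what counts on a next step of this class computed alike is the allowance: the barrier at B3LYP/def2-SVP with the median added came within 0.8 kcal/mol of the barrier at B3LYP-D3(BJ)/def2-SVP in eight of ten or more of these steps. This step's own sum, 63.1 kcal/mol, misses its barrier at B3LYP-D3(BJ)/def2-SVP by 0.3 kcal/mol: within the allowance; with nothing added the two barriers lie 0.2 kcal/mol apart; this step is itself among the 413 steps counted.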